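What I look at in a drawing like this is what hangs on the atoms that will react: `CC[C:8]#[N+:5][CH2-:9].CN(C)[C:1]#[N:4]>>CC[C:8]1=[N:5][CH2:9][N:4]=[C:1]1N(C)C`.

The step drawn here, read from left to right, is a 1,3-dipolar cycloaddition of a nitrile ylide to a cyano group.

On the left stand two small molecules. The ylide is a chain of C8, N5 and C9, with a plus charge drawn on N5 and a minus charge on C9. C8 carries an ethyl group and is tied to N5 by a triple bond. C9 is a methylene end with two hydrogens. In the second molecule C1 is the cyano carbon, with a dimethylamino group on it, and N4 is the cyano nitrogen. On the right stands one molecule, a five-membered ring of three carbons and two nitrogens, with no formal charge drawn on it.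

Two bonds form: C8-C1 joins the carbon bearing the ethyl group to the cyano carbon, and C9-N4 joins the methylene end to the cyano nitrogen. No bond breaks as drawn. C1-N4, a triple bond on the left, is a double bond on the right, and the ylide's triple bond is likewise drawn double in the product. With C8-C1 in place, the ethyl group and the dimethylamino group stand on neighbouring ring carbons.

For both reaction energies the reactant side's energy is taken off the product side's: a difference between the separate, relaxed molecules of the two sides; the class is one in which two molecules become one; the level is B3LYP-D3(BJ)/def2-SVP in the gas phase, for geometries and harmonic frequencies too; 298.15 K, every species an ideal gas at 1 atm. For this step the calculation gives a reaction energy of -68.7 kcal/mol in electronic energy and of -48.9 kcal/mol in free energy: its correction is +19.8 kcal/mol. The entropy term alone comes to +15.8 kcal/mol: the product is one molecule where two moved and turned freely, and that motion is now vibration; the remaining +4.0 kcal/mol of the correction comes from zero-point energy and thermal enthalpy. Across all classes, over 22,021 computed steps in which two molecules become one (none larger than 28 non-hydrogen atoms), the median of the corrections is +18.1 kcal/mol and four in five fall between +16.1 kcal/mol and +19.7 kcal/mol; so a step of no known class is estimated by its electronic reaction energy plus 18.1 kcal/mol, with 2.0 kcal/mol as the margin. The margin is too narrow for some kinds of joining, though, whose correction is only about 15 kcal/mol. Set apart as this class, 39 counted steps show a median correction of +18.8 kcal/mol, with +18.3 kcal/mol to +19.8 kcal/mol for four in five; the step told here stands at the upper end of that range. For a further step of the class: add 18.8 kcal/mol to its electronic reaction energy to obtain the one in free energy; margin 1.0 kcal/mol, that range's farthest reach from its median; what the margin covers is the correction's spread, not the error of a reaction energy. Worked on this step, the rule by the count of molecules gives -50.6 kcal/mol; computed: -48.9 kcal/mol; 1.7 kcal/mol apart, inside the count's margin of 2.0 kcal/mol. By the class's median, -68.7 kcal/mol plus 18.8 kcal/mol, the estimate for this step is -49.9 kcal/mol: a gap of 1.0 kcal/mol to the computed -48.9 kcal/mol, inside the class's margin of 1.0 kcal/mol; on this step the class's rule is the closer of the two.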